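`CO[c:7]1[cH:5][cH:6]o[cH:4]1.O=[N+]([O-])[CH:8]=[CH2:2]`

Both reactions start from `CO[c:7]1[cH:5][cH:6]o[cH:4]1`, a five-membered ring with one oxygen and a methoxy group on C7. C4 is bonded to C7 and to the ring oxygen, while C6 is bonded to C5 and to the ring oxygen. The partner is an alkene with a methylene end, C2, and a single group on C8. That group is a nitro group in `[CH2:2]=[CH:8][N+](=O)[O-]` and a trifluoroacetyl group in `[CH2:2]=[CH:8]C(=O)C(F)(F)F`. In the nitro member the atom bound to C8 is a nitrogen with a formal positive charge and two oxygens. In the trifluoroacetyl member it is a carbonyl carbon that carries a trifluoromethyl group. Nothing else differs between the two reactions. The group therefore sits directly on a reacting atom: C4-C8 forms at C8, and C6-C2 forms at the methylene end. In the same step C2-C8, C6-C5 and C7-C4 each drop to a single bond, and C5-C7 rises to a double bond. The drawn product `CO[C:7]1=[CH:5][C@@H:6]2[CH2:2][C@H:8]([N+](=O)[O-])[C@H:4]1O2` has a six-membered carbon ring, C4, C7, C5, C6, C2 and C8, with the oxygen bridging C4 and C6.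

From the structures one would expect the nitro group to act directly on the alkene carbons and to sit compactly in the endo arrangement. The forecaster reasoned that part of the pull of the trifluoroacetyl group would be inductive and would reach the reacting carbons less directly. The forecaster concluded that the nitro member would have the lower barrier, and it guessed a figure for the gap.

Energies are given in electronic energy at ωB97M-V/def2-TZVP//B3LYP-D3(BJ)/def2-SVP in the gas phase, unless something else is named, and a barrier is counted from the separated molecules. The blind forecast that the nitro member would have the lower barrier does not hold: the barrier in electronic energy above the separated molecules at ωB97M-V/def2-TZVP//B3LYP-D3(BJ)/def2-SVP in the gas phase for the trifluoroacetyl member, 8.7 kcal/mol, is lower than that for the nitro member, 11.9 kcal/mol. As for the size of the gap, the blind forecast of 1.5 kcal/mol for the gap by which the nitro member would lie below the other, both barriers taken in electronic energy above the separated molecules at ωB97M-V/def2-TZVP//B3LYP-D3(BJ)/def2-SVP in the gas phase, came out 4.7 kcal/mol too large. In the calculation, the barrier in electronic energy above the separated molecules at ωB97M-V/def2-TZVP//B3LYP-D3(BJ)/def2-SVP in the gas phase of the nitro member lies 3.2 kcal/mol above that of the trifluoroacetyl member.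

The group stands on C8. The next bond to ask about is C4-C8. Bond orders are Wiberg bond orders in the IAO basis and charges are IAO charges, at B3LYP-D3(BJ)/def2-SVP. The share of its change in bond order that C4-C8 has made at the transition state of the trifluoroacetyl member, 17%, is smaller than that at the transition state of the nitro member, 26%. Within each member, at the transition state of the nitro member, C6-C2 is further along than C4-C8, and at the transition state of the trifluoroacetyl member, C4-C8 is less advanced than C6-C2. On the carbon that carries the group, the charge on C8 at the transition state of the trifluoroacetyl member, -0.25 e, is more negative than that at the transition state of the nitro member, -0.16 e. At the methylene end, the charge on C2 at the transition state of the trifluoroacetyl member, -0.23 e, is more positive than that at the transition state of the nitro member, -0.26 e. On the furan side and at the other new bond, the two members are about the same in the share of its change in bond order that C6-C2 has made, the charge on C6 and the charge on C4, all at the transition state. Along the path, the transition state is early in both members.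

Now the end of the step, the two bridged products. The reaction energy in electronic energy between the separate, relaxed molecules of the two sides at ωB97M-V/def2-TZVP//B3LYP-D3(BJ)/def2-SVP in the gas phase for the trifluoroacetyl member, -21.6 kcal/mol, is higher than that for the nitro member, -23.2 kcal/mol. A second pair of barriers stands beside the first: the barrier in electronic energy above the separated molecules at B3LYP-D3(BJ)/def2-SVP in the gas phase for the trifluoroacetyl member, 1.9 kcal/mol, is lower than that for the nitro member, 6.0 kcal/mol.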